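`CC(C)(C)[CH:2]=[N+:3]=[N-:7].FC(F)[C:4]#[CH:1]>>CC(C)(C)[C@H:2]1[N:3]=[N:7][CH:1]=[C:4]1C(F)F`

`[CH2:2]=[N+:3]=[N-:7].FC(F)[C:4]#[CH:1]>>FC(F)[C:4]1=[CH:1][N:7]=[N:3][CH2:2]1`

Read from left to right, both reactions drawn here are of one class: each is a 1,3-dipolar cycloaddition of a diazo compound to an alkyne.

Note to self: the single change is the group on C2, a tert-butyl group in the tert-butyl member and a hydrogen in the hydrogen member. In each reaction the diazo compound is a chain of C2, N3 and N7, with the positive formal charge on N3 and the negative one on N7. In the tert-butyl member C2 carries the tert-butyl group and one hydrogen; in the hydrogen member C2 is a methylene end, and the molecule is diazomethane. The partner in both is one terminal alkyne: C4 carries a difluoromethyl group, C1 carries a hydrogen, and C4-C1 is the triple bond. In both members C2-C4 forms and N7-C1 forms, and no bond breaks outright. C2-N3 drops to a single bond, and C4-C1 drops to a double bond. The changed group sits directly on C2, an atom of the new C2-C4 bond. Each product is a five-membered ring of C2, N3, N7, C1 and C4, with double bonds between N3 and N7 and between C1 and C4. The difluoromethyl group stays on C4. In the tert-butyl member's product, C2 is drawn with a defined configuration; in the hydrogen member's, C2 is a ring methylene.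

Each structure is optimised at B3LYP-D3(BJ)/def2-SVP, and the harmonic frequencies are computed on it at the same level; at 1.0 kcal/mol or less a gap counts as too close to call; either member's barrier starts from the separated molecules; the barriers are told at B3LYP-D3(BJ)/def2-SVP, in the gas phase, all of them; the free energies are for 298.15 K, each molecule taken as an ideal gas at 1 atm; the free energy, unlike the electronic energy, counts that two separate molecules give up free motion to reach one saddle point.

The tert-butyl member comes to a barrier of 3.7 kcal/mol in electronic energy, the hydrogen member to one of 7.1 kcal/mol; the gap is 3.4 kcal/mol, and the lower barrier is the tert-butyl member's.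

For the tert-butyl member the barrier in free energy is 18.8 kcal/mol, for the hydrogen member it is 19.6 kcal/mol: the two lie 0.8 kcal/mol apart, too close to call.

The tert-butyl member's barrier moves by +15.1 kcal/mol from electronic energy to free energy, the hydrogen member's by +12.5 kcal/mol; the gap, the hydrogen member's barrier less the tert-butyl member's, goes from +3.4 kcal/mol to +0.8 kcal/mol: a move of 2.6 kcal/mol.

For the 327 pairs counted in this class, which 313 reactions make up, a barrier's move has a median size of 12.8 kcal/mol, a gap's move one of 0.6 kcal/mol, and eight of ten gaps move by no more than 1.1 kcal/mol; the order that is called in electronic energy, in 226 pairs, stands in free energy in 196, is turned round in none and is too close to call in 30; this pair is among those counted.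

For a further pair of this class, take the gap in electronic energy as the estimate of the gap in free energy, usually to within 1.1 kcal/mol; a barrier by itself moves by 12.8 kcal/mol in the median, at least twice as far as a gap (0.6 kcal/mol); these numbers leave aside how near the harmonic treatment comes to the truth.

For this pair the gap's move is 2.6 kcal/mol: beyond the 1.1 kcal/mol of eight in ten; the pair's order, called in electronic energy, comes too close to call in free energy.

How often such an estimate holds was counted on some computed cases of the class; for further cases it may hold less often.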